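Let us start with what is drawn on the board. In `CC[C@H:8]([CH:5]=[CH2:7])[N+:4](C)(C)[O-:1]` nitrogen N4 carries two methyl groups and the oxide oxygen O1, and its remaining bond goes to C8. That carbon bears an ethyl group and the alkene carbon C5, and C5 is double-bonded to the terminal carbon C7. The second molecule, `C[N+:4](C)([C@@H:8](c1ccc(Br)cc1)[CH:5]=[CH2:7])[O-:1]`, has the same skeleton with a 4-bromophenyl group on C8. Now we read across the arrow for the ethyl member: `CC[C@H:8]([CH:5]=[CH2:7])[N+:4](C)(C)[O-:1]>>CC/[CH:8]=[CH:5]/[CH2:7][O:1][N:4](C)C`. C7-O1 forms and C8-N4 breaks, while C7-C5 drops to a single bond and C5-C8 rises to a double bond. The 4-bromophenyl member runs through the same bond changes. The one change we have made sits directly on C8, an atom that loses a bond.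

What would one expect from the structures alone? The forecaster pictured C8 moving toward a planar carbon with partial charge or radical character as its bond to nitrogen stretched. An aryl ring on C8 would spread that character over its pi system. The bromine at the far position should help a little with negative character at that carbon. An ethyl group would offer no extended conjugation. Both starting points should be comparable, with neither group conjugated to the alkene. The forecaster concluded that the 4-bromophenyl member would have the lower barrier, and it guessed a definite size for the gap.

Energies are given in electronic energy at ωB97M-V/def2-TZVP//B3LYP-D3(BJ)/def2-SVP in the gas phase and a barrier is counted from the reactant at its lowest located minimum, unless something else is named. The blind forecast that the 4-bromophenyl member would have the lower barrier holds: the barrier in electronic energy above the reactant at its lowest located minimum at ωB97M-V/def2-TZVP//B3LYP-D3(BJ)/def2-SVP in the gas phase for the 4-bromophenyl member, 15.3 kcal/mol, is lower than that for the ethyl member, 21.1 kcal/mol. As for the size of the gap, the blind forecast of 3.0 kcal/mol for the gap by which the 4-bromophenyl member would lie below the other, both barriers taken in electronic energy above the reactant at its lowest located minimum at ωB97M-V/def2-TZVP//B3LYP-D3(BJ)/def2-SVP in the gas phase, came out 2.8 kcal/mol too small. Going from the ethyl member to the 4-bromophenyl member, the barrier in electronic energy above the reactant at its lowest located minimum at ωB97M-V/def2-TZVP//B3LYP-D3(BJ)/def2-SVP in the gas phase of the 4-bromophenyl member lies 5.8 kcal/mol below that of the ethyl member.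

Let us now look at each saddle point, bond by bond. For how far a bond has come, the bond orders are of Wiberg's kind, in the IAO basis, at B3LYP-D3(BJ)/def2-SVP. We begin at the carbon that carries the group, with the bond it loses. In the optimised structures, C8-N4 at the transition state of the ethyl member, 2.13 Å, is longer than that bond at the transition state of the 4-bromophenyl member, 1.99 Å. The share of its change in bond order that C8-N4 has made at the transition state of the ethyl member, 57%, is larger than that at the transition state of the 4-bromophenyl member, 41%. Then we move to the other end of the three-carbon unit, where the new bond to oxygen forms at C7. Here the calculation finds that C7-O1 at the transition state of the ethyl member, 2.26 Å, is shorter than that bond at the transition state of the 4-bromophenyl member, 2.67 Å. The share of its change in bond order that C7-O1 has made at the transition state of the ethyl member, 27%, is larger than that at the transition state of the 4-bromophenyl member, 9%.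

Now we set the two bonds against each other inside each member. C8-N4 is further along than C7-O1 at the transition state of the ethyl member, and at the transition state of the 4-bromophenyl member, C8-N4 is further along than C7-O1. Along the path, the transition state of the ethyl member is central, and the transition state of the 4-bromophenyl member is early. What about the products, with the double bond now at C5-C8? At the end of the step, the reaction energy in electronic energy between the reactant and the product, each at its lowest located minimum at ωB97M-V/def2-TZVP//B3LYP-D3(BJ)/def2-SVP in the gas phase for the 4-bromophenyl member, -14.3 kcal/mol, is lower than that for the ethyl member, -13.0 kcal/mol.

One question remains on the board. How do the barrier and the C8-N4 distance at the transition state go in this pair?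

In this pair the lower barrier in electronic energy above the reactant at its lowest located minimum at ωB97M-V/def2-TZVP//B3LYP-D3(BJ)/def2-SVP in the gas phase goes with the shorter C8-N4 distance at the transition state.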